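The forecaster saw two drawn structures, the bonds that change, and the method to be used. It saw no length, no energy and no bond order. The reactant is `CC1=C(N)[CH2:8][C-:6]=[NH+:4]1`, a ring of five atoms in which C6 carries a formal negative charge and its neighbour N4 a formal positive one. The product is `Cc1c(N)[cH:8][cH:6][nH:4]1`. What has to happen can be read from the drawings: C8-H8 breaks and C6-H8 forms. C8 and C6 are direct neighbours, so the hydrogen moves from one ring carbon to the one beside it, and at the saddle point H8, C8 and C6 make up a ring of three atoms.

What kind of species did the forecaster see in the reactant? The forecaster pictured C6 as a carbene centre supported by the lone pair of the nitrogen beside it. It reasoned that such a centre would take up a hydrogen from the neighbouring carbon in a single sliding motion.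

How high should the climb be? The forecaster thought that the support from N4 would make the shift more costly than for a plain alkyl carbene. It reasoned that the ring would already begin to delocalise on the way, and it expected this to outweigh the cost. The amino group next to C8 was thought to ease the departure of H8. From this the forecaster expected a barrier of middling height.

Where along the way should the saddle point lie? The forecaster reasoned that a charged carbene giving way to a conjugated ring should release much energy. It concluded that the transition state would come early, and it expected the breaking bond to be stretched only somewhat while the forming bond would still be long.

Now the geometry from the calculation, starting with the bond that breaks. The optimised structures show C8-H8 measuring 1.11 Å at the reactant end of the path and C8-H8 measuring 1.30 Å at the transition state. The forecast of 1.30 Å for C8-H8 came out exactly right, which counts as a hit.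

The bond that forms comes next. The saddle point has C6-H8 measuring 1.34 Å, and the same bond ends as C6-H8 measuring 1.09 Å at the product end of the path. On this distance, the blind forecast of 1.42 Å for C6-H8 at the transition state came out 0.08 Å too long, which counts as a hit.

What moves at the saddle point? The structure carries a single imaginary frequency of 1179i cm-1. Within that motion, C6-H8 makes up 50% of the stretching of the two forming and breaking bonds in the imaginary mode.

How much does the shift cost? For the energies, the level is M06-2X/def2-TZVP//B3LYP-D3(BJ)/def2-SVP in the gas phase and the energies are given in electronic energy, unless something else is named; a barrier is counted from the minimum at the reactant end of the path. The path ends with a -46.3 kcal/mol reaction energy in electronic energy between the minima at the two ends of the path at M06-2X/def2-TZVP//B3LYP-D3(BJ)/def2-SVP in the gas phase. Two other functionals are applied to the same geometries: one yields a barrier of 17.1 kcal/mol in electronic energy above the minimum at the reactant end of the path at B3LYP-D3(BJ)/def2-SVP in the gas phase. The other yields a barrier of 17.4 kcal/mol in electronic energy above the minimum at the reactant end of the path at ωB97M-V/def2-TZVP//B3LYP-D3(BJ)/def2-SVP in the gas phase. The reference value is a barrier of 16.5 kcal/mol in electronic energy above the minimum at the reactant end of the path at M06-2X/def2-TZVP//B3LYP-D3(BJ)/def2-SVP in the gas phase. The blind forecast of 18.0 kcal/mol for the barrier in electronic energy above the minimum at the reactant end of the path at M06-2X/def2-TZVP//B3LYP-D3(BJ)/def2-SVP in the gas phase came out 1.5 kcal/mol too high, which counts as a hit.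

How far have the bonds come at the top? Here bond orders are Wiberg bond orders in the IAO basis and charges are IAO charges, at B3LYP-D3(BJ)/def2-SVP. The saddle point shows C8-H8 with a bond order of 0.47 at the transition state and C6-H8 with a bond order of 0.43. The ring bonds beside them appear as C6-C8 with a bond order of 1.21 and N4-C6 with a bond order of 1.31. Counted as progress, the two forming and breaking bonds have made 47% of their change in bond order on average. As to the position of the saddle point, the blind forecast that the transition state would be early does not hold: this is a central transition state.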